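`O=[C:9]=[CH:8]Cl.C1COC([CH:6]=[O:7])O1>>O=[C:9]1[C@@H:8](Cl)[C@H:6](C2OCCO2)[O:7]1`

`O=[C:9]=[CH:8]Cl.FC(F)(F)c1cccc([CH:6]=[O:7])c1>>O=[C:9]1[C@H:8](Cl)[C@@H:6](c2cccc(C(F)(F)F)c2)[O:7]1`

The two reactions drawn here belong to one class: read from left to right, each is a [2+2] cycloaddition of a ketene with a carbonyl compound to a beta-lactone.

One thing changes between the two drawings: the group on C6. The 1,3-dioxolan-2-yl member has a 1,3-dioxolan-2-yl ring there, the 3-(trifluoromethyl)phenyl member a benzene ring with a trifluoromethyl group meta to the ring carbon that holds C6. In both members the group sits directly on a reacting atom, C6, an atom that gains a bond. The dioxolane ring has five members, three carbons and two oxygens, and the ring carbon bonded to C6 stands between those two oxygens.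

Everything else is common. Both members start from chloroketene: C9 is the central carbon, double-bonded to its oxygen and to C8, and C8 carries one hydrogen and the chlorine. The other molecule in each is an aldehyde, with C6 double-bonded to O7 and holding one hydrogen. Two bonds form, C8-C6 and C9-O7. No bond breaks as drawn. C8-C9 drops to a single bond, and C6-O7 drops to a single bond. The products are four-membered rings of C9, C8, C6 and O7. C9 keeps its outer oxygen as a carbonyl, C8 holds the chlorine and C6 holds the changed group, with the chlorine and that group on adjacent ring carbons.

The numbers compared are electronic energies at B3LYP-D3(BJ)/def2-SVP; a gap is called only where it is larger than 1.0 kcal/mol; both members' barriers are counted from the separated molecules; both media are asked on one set of geometries, optimised in the gas phase.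

The barriers in the gas phase are 10.8 kcal/mol for the 1,3-dioxolan-2-yl member and 9.8 kcal/mol for the 3-(trifluoromethyl)phenyl member, a gap of 1.0 kcal/mol: too close to call.

In a conductor-like polarizable continuum model of toluene the calculation gives 11.6 kcal/mol for the 1,3-dioxolan-2-yl member and 8.7 kcal/mol for the 3-(trifluoromethyl)phenyl member: the 3-(trifluoromethyl)phenyl member has the lower one, by 2.9 kcal/mol.

Going from the gas phase to the conductor-like model of toluene, the barrier of the 1,3-dioxolan-2-yl member moves by +0.8 kcal/mol, that of the 3-(trifluoromethyl)phenyl member by -1.1 kcal/mol; the 3-(trifluoromethyl)phenyl member's barrier less the 1,3-dioxolan-2-yl member's makes a gap of -1.0 kcal/mol before the change and of -2.9 kcal/mol after, a move of 1.9 kcal/mol.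

Taking the counted pairs of the class together, 458 pairs of 356 reactions, by size, the median move is 0.5 kcal/mol for a barrier and 0.3 kcal/mol for a gap, and eight gaps of ten move by 0.7 kcal/mol or less; where the gap is called in the gas phase, in 335 pairs, the order holds in the conductor-like model of toluene in 318, turns in none and is too close to call in 17; this pair is among those counted.

Should a further pair of this class come up, take the gap in the gas phase as the estimate of the gap in the conductor-like model of toluene, usually to within 0.7 kcal/mol; against a gap's 0.3 kcal/mol, a barrier's own median move is 0.5 kcal/mol: more, but not twice as much; none of these numbers says how accurate the continuum model is.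

Worked on this pair: a move of 1.9 kcal/mol, beyond the 0.7 kcal/mol that eight of ten keep; too close to call in the gas phase, the pair's order is called in the conductor-like model of toluene: the 3-(trifluoromethyl)phenyl member has the lower barrier.

How often such an estimate holds was counted on some computed cases of the class; for further cases it may hold less often.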